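In `COC(=O)[c:4]1nc[cH:2][n:5][n:1]1.c1cncc([C:6]#[CH:3])c1>>COC(=O)[c:4]1nc[cH:2][c:6](-c2cccnc2)[cH:3]1.[N:5]#[N:1]` you have to make C4-C3 and C2-C6 and break C4-N1 and N5-C2. The step drawn here, read from left to right, is a Diels-Alder reaction of a triazine or pyridazine with an alkyne in which dinitrogen leaves in the same kinetic step. From the saddle point the path followed at this level leads down to the aromatic ring and dinitrogen and passes the bicyclic adduct's geometry without stopping at a minimum. What are the two molecules? The triazine `COC(=O)[c:4]1nc[cH:2][n:5][n:1]1` is a six-membered ring of three carbons and three nitrogens, with N1 and N5 bonded to each other. C4 is bonded to N1 and to the third ring nitrogen, the one with no label, and it carries a methyl ester group. C2 is bonded to N5 and to an unlabelled ring carbon, and it carries a hydrogen. Where do C4 and C2 stand relative to each other? Opposite, across the ring, with N1 and N5 on one side and the unlabelled nitrogen and carbon on the other. The alkyne `[CH:3]#[C:6]c1cccnc1` is a pyridine with an ethynyl group on the ring carbon next but one to its nitrogen. C6 is the alkyne carbon bonded to that pyridine ring, and C3 is the terminal carbon, which carries a hydrogen. Which alkyne carbon goes to which ring carbon? C3 bonds to the ester-bearing C4, and C6 bonds to C2. What leaves? N1 and N5 depart as dinitrogen, and N1-N5 is a triple bond in that molecule. What is new in the product? A pyridine ring, with C3-C6 as a ring bond, the ester group on C4 beside the ring nitrogen, a hydrogen on C3, and the original pyridine ring on C6.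

Both barriers are electronic energies in the gas phase, counted from the separated molecules, on geometries from B3LYP-D3(BJ)/def2-SVP. This step's barrier reads 22.4 kcal/mol at M06-2X/def2-TZVP and 21.3 kcal/mol at ωB97M-V/def2-TZVP, a move by -1.1 kcal/mol. The class's own record, 296 steps computed alike: a median move of -0.5 kcal/mol, eight of ten from -1.0 kcal/mol to -0.1 kcal/mol: this step lies under the lower end of that span. At -0.5 kcal/mol the class's median move adds little, so the allowance matters most; for a next step computed alike expect the barrier at ωB97M-V/def2-TZVP within 0.5 kcal/mol of its barrier at M06-2X/def2-TZVP plus the class's median: eight of ten or more of the counted steps lay inside. The bare distance between this step's two barriers is 1.1 kcal/mol; the sum with the median is 21.9 kcal/mol, 0.6 kcal/mol the distance left: outside the allowance. This step is itself among the 296 steps counted.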